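`C[C:5]1=[C:8](Br)[CH2:2][C:7](=[O:6])[CH2:1]1>>C[C:5]([C:8](Br)=[CH2:2])=[CH2:1].[C-:7]#[O+:6]`

`C[C:5]1=[C:8](c2ccncc2)[CH2:2][C:7](=[O:6])[CH2:1]1>>C[C:5]([C:8](c1ccncc1)=[CH2:2])=[CH2:1].[C-:7]#[O+:6]`

The pair shown is made of two reactions of a single class: from left to right as drawn, a cheletropic loss of carbon monoxide from a cyclic ketone to a diene each time.

The single change between the two structures is the group on C8: a bromine atom in the bromo member, a 4-pyridyl ring in the 4-pyridyl member. The left-hand side of each reaction is one molecule, a five-membered cyclic ketone with a methyl group on one alkene carbon and the changed group on the other. The ring runs C1, C5, C8, C2, C7, and C7 carries the carbonyl oxygen O6. The right-hand side is two molecules: an open-chain diene and carbon monoxide, made of C7 and O6. The bond changes are the same for both members. C2-C7 breaks and C1-C7 breaks, so C7 has no carbon neighbour on the right. C2-C8 rises to a double bond, C5-C1 rises to a double bond, and C8-C5 drops to a single bond. C7-O6, a double bond on the left, is a triple bond on the right. The changed group sits on C8 on each side, directly on an atom whose bonds change. On the left, C8 is the ring atom next to C2, and C2 is bonded to C7. On the right, C8 is an inner carbon of the diene, with C2 as its methylene end.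

The same structures, those optimised in the gas phase, are used in both media; lower means further towards the negative; at 1.0 kcal/mol or less apart, two reaction energies are too close to call; right-hand side less left-hand side, taken between the separate, relaxed molecules of the two sides: that is either member's reaction energy; the reaction energies compared are electronic ones, from the single level B3LYP-D3(BJ)/def2-SVP.

In the gas phase, 33.9 kcal/mol is computed as the reaction energy of the bromo member, 32.7 kcal/mol as that of the 4-pyridyl member; the difference comes to 1.2 kcal/mol, and the lower value belongs to the 4-pyridyl member.

The reaction energies in a conductor-like polarizable continuum model of acetonitrile are 36.3 kcal/mol (the bromo member) and 35.7 kcal/mol (the 4-pyridyl member); the two differ by 0.6 kcal/mol: too close to call.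

On paper, the 4-pyridyl member's reaction forwards and the bromo member's backwards add up to an exchange, whose energy is the 4-pyridyl member's reaction energy less the bromo member's.

Between the gas phase and the conductor-like model of acetonitrile the shifts in reaction energy are +2.4 kcal/mol for the bromo member, +3.0 kcal/mol for the 4-pyridyl member; the difference between the two changes by 0.6 kcal/mol, from -1.2 kcal/mol to -0.6 kcal/mol.

From 264 reactions of this class 320 pairs were formed and counted: a reaction energy shifts by 2.3 kcal/mol in the median, a difference by 0.4 kcal/mol (sizes only); eight in ten differences change by 0.9 kcal/mol at most; a lower member is named in the gas phase in 192 pairs; in the conductor-like model of acetonitrile that member stays lower in 175, gives way in none, and the call is too close in 17; this pair is part of that count.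

If the pair is a new one of this class, the difference in the conductor-like model of acetonitrile can be put equal to the one in the gas phase, a rule that is off by 0.9 kcal/mol or less eight times out of ten; the lower member stays the lower in 175 of 192 pairs that can be ranked; single reaction energies are shifted at least twice as much, 2.3 kcal/mol against 0.4 kcal/mol in the median; agreement between the two settings is counted; the accuracy of the continuum model is a separate matter.

The rule, applied to this pair, misses by 0.6 kcal/mol, within the 0.9 kcal/mol allowed; the 4-pyridyl member lies lower in the gas phase, while in the conductor-like model of acetonitrile no lower member can be named.

How often such an estimate holds was counted on some computed cases of the class; for further cases it may hold less often.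

On the same geometries the more reliable ωB97M-V/def2-TZVP gives gas-phase reaction energies of +28.0 kcal/mol for the bromo member and +26.6 kcal/mol for the 4-pyridyl member.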